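`FC(F)(F)OC[C@@:1]1([Cl:8])[N:5]=[N:3]1`

Student: What can I read off this step from its structures, and how do its two sides stand to each other?

Tutor: Begin at C1, the carbon that reacts. It carries the chlorine atom Cl8 and a methylene group, and that methylene group is joined to an oxygen that bears a trifluoromethyl group. The nitrogen atoms N3 and N5 carry no further group. The step as drawn is `FC(F)(F)OC[C@@:1]1([Cl:8])[N:5]=[N:3]1>>FC(F)(F)OC[C:1][Cl:8].[N:5]#[N:3]`. The step drawn here, read from left to right, is a loss of dinitrogen from a diazirine to a carbene. The left side holds one molecule, `FC(F)(F)OC[C:1]1([Cl:8])[N:5]=[N:3]1`. Its ring has three atoms, C1, N3 and N5, with a double bond between the two nitrogen atoms. The right side holds two molecules. One is `FC(F)(F)OC[C:1][Cl:8]`, the carbene, where C1 has two bonds in place of the four drawn in the reactant. The other is `[N:5]#[N:3]`, dinitrogen, where N5 and N3 are joined by a triple bond. Every bond on the product side joins atoms that are already bonded in the reactant. The two bonds that break are C1-N5 and C1-N3, and with them the ring is gone and the nitrogen pair stands apart from the carbon fragment.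

In this class one molecule becomes two; for both reaction energies the reactant side's energy is taken off the product side's: a difference between the separate, relaxed molecules of the two sides; the level is B3LYP-D3(BJ)/def2-SVP in the gas phase, for geometries and harmonic frequencies too. The electronic reaction energy of this step, 11.7 kcal/mol, becomes 7.6 kcal/mol with zero-point energy: the correction amounts to -4.1 kcal/mol. The correction is a change in zero-point energy, the energy that every vibration keeps even at absolute zero: two molecules made from one have fewer vibrations together than the one had. For the 8,144 computed steps of whatever class in which one molecule becomes two, the largest with 24 non-hydrogen atoms, the correction has a median of -3.8 kcal/mol, and four in five lie between -5.0 kcal/mol and -2.4 kcal/mol; where no class is known, take 3.8 kcal/mol off the electronic reaction energy and keep a margin of 1.4 kcal/mol. Within the class, over 107 counted steps, the correction has its median at -4.1 kcal/mol; -4.4 kcal/mol to -3.2 kcal/mol holds four of five; this step's own correction lies inside that range. For a further step of the class: take 4.1 kcal/mol off its electronic reaction energy to obtain the one with zero-point energy; margin 0.9 kcal/mol (how far that range reaches from its median); neither margin says how accurate a reaction energy is at this level: each measures the spread of the correction. On this step, by the count of molecules alone, 11.7 kcal/mol less 3.8 kcal/mol gives 7.9 kcal/mol, 0.3 kcal/mol from the computed 7.6 kcal/mol: inside the count's margin of 1.4 kcal/mol. The class's rule on this step: 11.7 kcal/mol less 4.1 kcal/mol gives 7.6 kcal/mol, which is the computed value to the tenth; of the two the class's rule lands nearer. On the same geometries the more reliable ωB97M-V/def2-TZVP gives this step an electronic reaction energy of +5.5 kcal/mol.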